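What is the barrier of the step `COC[C:7]1=[CH:4][C:5](=O)[C@@H:3]1C#N>>COC/[C:7]([CH:4]=[C:5]=O)=[CH:3]\C#N`, and how far does its value depend on what is counted?

The reactant has a four-membered ring. C3 carries the cyano group and one hydrogen, and it is bonded to the carbonyl carbon C5 and to C7. C7 carries the methoxymethyl group and is doubly bonded to C4. C4 carries one hydrogen and is bonded to C5. Comparing the two sides, C5-C3 breaks, C7-C3 rises to a double bond, C4-C7 drops to a single bond and C5-C4 rises to a double bond.

As drawn, from left to right, this step is an electrocyclic ring opening of a cyclobutenone to a vinylketene.

The forecaster reasoned that the cost of stretching C5-C3 would set the barrier. It reasoned that opening the ring would offset part of that cost. The forecaster expected the cyano group on C3 to rotate outward and to take up the partial negative charge developing there. It concluded that the barrier would be somewhat below that of the unsubstituted ring. The forecaster judged that the ketene would be a costly group and that ring opening would not fully repay it. It reasoned that conjugation of the cyano group would shift the balance a little toward the open form. The forecaster still expected the product to end mildly above the reactant.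

Barriers are counted from the minimum at the reactant end of the path; unless something else is named they are given in electronic energy, in the gas phase, at ωB97M-V/def2-TZVP//B3LYP-D3(BJ)/def2-SVP. The calculation finds a 20.8 kcal/mol barrier in electronic energy above the minimum at the reactant end of the path at ωB97M-V/def2-TZVP//B3LYP-D3(BJ)/def2-SVP in the gas phase. On the height of this climb, the blind forecast of 27.0 kcal/mol for the barrier in electronic energy above the minimum at the reactant end of the path at ωB97M-V/def2-TZVP//B3LYP-D3(BJ)/def2-SVP in the gas phase lies 6.2 kcal/mol over the calculated value.

Zero-point energy comes first, with a 19.3 kcal/mol barrier in electronic energy with zero-point energy above the minimum at the reactant end of the path at ωB97M-V/def2-TZVP//B3LYP-D3(BJ)/def2-SVP in the gas phase. Going from electronic energy to electronic energy with zero-point energy at B3LYP-D3(BJ)/def2-SVP in the gas phase lowers the barrier, counted from the minimum at the reactant end of the path, by 1.5 kcal/mol.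

The enthalpy of activation is the enthalpy difference between the transition state and the reactant minimum at a given temperature.

Next comes a 19.3 kcal/mol barrier in enthalpy above the minimum at the reactant end of the path at ωB97M-V/def2-TZVP//B3LYP-D3(BJ)/def2-SVP in the gas phase. The free energy appears as a 19.3 kcal/mol barrier in free energy (harmonic, 1 atm) above the minimum at the reactant end of the path at ωB97M-V/def2-TZVP//B3LYP-D3(BJ)/def2-SVP in the gas phase. The other standard state gives a 19.3 kcal/mol barrier in free energy (harmonic, 1 M) above the minimum at the reactant end of the path at ωB97M-V/def2-TZVP//B3LYP-D3(BJ)/def2-SVP in the gas phase. Grimme's treatment of the low modes yields a 19.3 kcal/mol barrier in free energy (low modes after Grimme, 1 atm) above the minimum at the reactant end of the path at ωB97M-V/def2-TZVP//B3LYP-D3(BJ)/def2-SVP in the gas phase. With both changes in place, the result is a 19.3 kcal/mol barrier in free energy (low modes after Grimme, 1 M) above the minimum at the reactant end of the path at ωB97M-V/def2-TZVP//B3LYP-D3(BJ)/def2-SVP in the gas phase.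

The geometries can then be kept while the method is exchanged: the barrier in electronic energy above the minimum at the reactant end of the path in the gas phase, always with the saddle point and the minima on both sides as optimised at B3LYP-D3(BJ)/def2-SVP, comes to 16.7 kcal/mol at B3LYP-D3(BJ)/def2-SVP, 17.1 kcal/mol at B3LYP-D3(BJ)/6-31G(d), 19.6 kcal/mol at PBE0-D3(BJ)/def2-SVP, 21.1 kcal/mol at ωB97X-D/def2-TZVP and 20.8 kcal/mol at ωB97M-V/def2-TZVP. With the basis set alone changed, in electronic energy in the gas phase, the change from B3LYP-D3(BJ)/def2-SVP to B3LYP-D3(BJ)/6-31G(d)//B3LYP-D3(BJ)/def2-SVP moves the barrier, counted from the minimum at the reactant end of the path, by 0.3 kcal/mol, which counts as about the same. With another functional on the same basis set, in electronic energy in the gas phase, the change from B3LYP-D3(BJ)/def2-SVP to PBE0-D3(BJ)/def2-SVP//B3LYP-D3(BJ)/def2-SVP raises the barrier, counted from the minimum at the reactant end of the path, by 2.9 kcal/mol. With both functional and basis set changed, in electronic energy in the gas phase, the change from B3LYP-D3(BJ)/def2-SVP to ωB97X-D/def2-TZVP//B3LYP-D3(BJ)/def2-SVP raises the barrier, counted from the minimum at the reactant end of the path, by 4.4 kcal/mol.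

Solvent comes last. For toluene, going from the gas phase to a conductor-like polarizable continuum model of toluene at B3LYP-D3(BJ)/def2-SVP, in electronic energy, moves the barrier, counted from the minimum at the reactant end of the path, by 0.6 kcal/mol, which counts as about the same. For acetonitrile, going from the gas phase to a conductor-like polarizable continuum model of acetonitrile at B3LYP-D3(BJ)/def2-SVP, in electronic energy, raises the barrier, counted from the minimum at the reactant end of the path, by 1.1 kcal/mol. In the second model of that solvent, going from the gas phase to the SMD (solvation model based on density) continuum model of acetonitrile at B3LYP-D3(BJ)/def2-SVP, in electronic energy, raises the barrier, counted from the minimum at the reactant end of the path, by 1.6 kcal/mol.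

The step ends with a reaction energy in electronic energy between the minima at the two ends of the path at B3LYP-D3(BJ)/def2-SVP in the gas phase that comes to -9.0 kcal/mol. The calculation also gives a reaction energy in electronic energy between the minima at the two ends of the path at ωB97M-V/def2-TZVP//B3LYP-D3(BJ)/def2-SVP in the gas phase that comes to -5.0 kcal/mol. The blind forecast of 3.0 kcal/mol for the reaction energy in electronic energy between the minima at the two ends of the path at ωB97M-V/def2-TZVP//B3LYP-D3(BJ)/def2-SVP in the gas phase lies 8.0 kcal/mol over the calculated value.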